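Look at the reactant `[H]/N=C(C)\[CH:7]=[CH:5]\[NH2:8]` and read it from the right. C5 carries the amino nitrogen N8 and the hydrogen H5. C5 is drawn with a double bond to C7, and C7 has one hydrogen of its own. On the other side of C7 sits the imine carbon, which bears a methyl group and the imine nitrogen with its hydrogen.

Now the product, `[H]/N=C(/C)[CH2:7][C-:5]=[NH2+:8]`. What has moved? Only H5. The bond C5-H5 breaks and the bond C7-H5 forms. C7-C5 drops to a single bond, and N8-C5 rises to a double bond. As drawn, C5 ends with a negative formal charge and N8 with a positive one. The three atoms C5, C7 and H5 make up the ring of the transition state.

What would you guess from the drawings alone? A forecaster who saw only the structures tried. The forecaster reasoned that a hydrogen shift between two neighbouring carbons of a neutral, closed-shell molecule has no orbital pathway of low energy. It reasoned that H5 would have to bridge both carbons in a tight arrangement while the pi bond is destroyed. The forecaster argued that the product, with its separated charges and nothing around to stabilise them, would lie well above the reactant. From this it expected a very large barrier. The forecaster concluded that the transition state should come late, close to the product. The forecaster pictured the old bond to H5 giving way while the new one would still be forming, so that it expected the breaking to run ahead of the making. The forecaster thought that nothing could serve as an intermediate, so it expected one saddle and a single stage.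

Now walk along the path. Two conventions are needed. On the energies, the level is B3LYP-D3(BJ)/def2-SVP in the gas phase and the energies are given in electronic energy, unless something else is named; a barrier is counted from the minimum at the reactant end of the path. On the bonds, by bond order is meant the Wiberg bond order in the IAO basis, by charge the IAO charge.

Where does H5 stand on the way up, between its two carbons? The calculation gives this answer for the ascent: 25% into the stretch of the path in which the bonds change, the electronic energy at B3LYP-D3(BJ)/def2-SVP in the gas phase stands at 58.2 kcal/mol above the minimum at the reactant end of the path; C7-H5 is 1.54 Å long (bond order 0.18), C5-H5 is 1.20 Å long (0.73).

Next you want the top. How high is it? The calculation gives a barrier of 65.6 kcal/mol in electronic energy above the minimum at the reactant end of the path at B3LYP-D3(BJ)/def2-SVP in the gas phase. A single-point energy on the same geometries gives a barrier of 63.6 kcal/mol in electronic energy above the minimum at the reactant end of the path at ωB97M-V/def2-TZVP//B3LYP-D3(BJ)/def2-SVP in the gas phase. On the height, the blind forecast of 68.0 kcal/mol for the barrier in electronic energy above the minimum at the reactant end of the path at B3LYP-D3(BJ)/def2-SVP in the gas phase came out 2.4 kcal/mol too high.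

Where on the path does that top sit? According to the calculation, the transition state lies at 44% of the stretch of the path in which the bonds change. On the position, the blind forecast that the transition state would be late does not hold: judged by how far the bond changes have come, the transition state is central.

And the two bonds to H5 at that place? In the calculation, at the transition state, C5-H5 and C7-H5 are about equally far along. On the sequence, the blind forecast that C5-H5 would change before C7-H5 along the path stays open: the calculation does not settle it.

Now look past the top, toward the product end, and ask again where H5 is. The calculation places it as follows: 92% into the stretch of the path in which the bonds change, the electronic energy at B3LYP-D3(BJ)/def2-SVP in the gas phase stands at 46.7 kcal/mol above the minimum at the reactant end of the path; C7-H5 is 1.13 Å long (bond order 0.83), C5-H5 is 1.78 Å long (0.07).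

One question is left: how many stages does the path have? On the shape, the blind forecast that the path would run in one stage holds: the path has a single stage.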